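Take the bonds you have to make and break in `CC(=O)OC[C:2](=[CH2:1])[CH2:9][N+:4](C)(C)[O-:7]>>CC(=O)OC[C:2]([CH2:1][O:7][N:4](C)C)=[CH2:9]`: C1-O7 forms and C9-N4 breaks. As drawn, from left to right, this step is a [2,3]-Meisenheimer rearrangement of an allylic amine oxide.

What do you have on the left? One molecule, a neutral one overall, that carries two formal charges: plus on N4 and minus on O7. N4 bears two methyl groups, and its third carbon neighbour is C9, the methylene carbon of the allylic chain. Now walk along that chain. C9 is joined by a single bond to C2, and C2 is joined by a double bond to C1, a methylene end. What else sits at these atoms? C2 carries one substituent, a methylene group bonded to the oxygen of an acetate ester.

And what do you have on the right? Again one molecule, an isomer of the first, now with no formal charges anywhere. O7 has gained C1 as a partner, so this oxygen stands between a carbon and a nitrogen. N4 has lost C9 and is a neutral amine nitrogen. What happens to the carbon chain between the two reacting ends? C1-C2 drops to a single bond, and C2-C9 rises to a double bond. C9 is the methylene end on this side, and C1 is the carbon that bears the oxygen.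

Both reaction energies are differences between the reactant and the product, each at its lowest located minimum, product side less reactant side; throughout this class one molecule becomes another; the level is B3LYP-D3(BJ)/def2-SVP in the gas phase, for geometries and harmonic frequencies too. In electronic energy the reaction energy is -14.2 kcal/mol, with zero-point energy -14.7 kcal/mol: this step's correction comes to -0.5 kcal/mol. Zero-point energy is what vibrations hold even at absolute zero, and the correction is its change from the reactant side to the product side; no molecule is gained or lost here, so the correction reflects stiffer or softer vibrations, not more or fewer of them. Over all 17,607 computed steps in which one molecule becomes another, whatever their class, none larger than 26 non-hydrogen atoms, 0.0 kcal/mol is the median correction, and from -0.9 kcal/mol to +1.9 kcal/mol lie four in five; so the rule by the count of molecules reads, for a step of no known class: its electronic reaction energy unchanged, with 1.9 kcal/mol as the margin. Within the class, over 91 counted steps, the correction has its median at -0.6 kcal/mol; -1.0 kcal/mol to -0.1 kcal/mol holds four of five; this step lies inside that range. The class's own rule puts the reaction energy with zero-point energy of a further step of the class at its electronic reaction energy less 0.6 kcal/mol, margin 0.5 kcal/mol, that range's farthest reach from its median, which covers at least four in five of the counted steps; neither margin says how accurate a reaction energy is at this level: each measures the spread of the correction; a class whose margin is over half of its median (0.5 kcal/mol on 0.6 kcal/mol) settles the correction's sign in four cases of five and leaves its size between -1.0 kcal/mol and -0.1 kcal/mol: the sign carries over, the amount does not. Here the rule by the count of molecules leaves -14.2 kcal/mol as it stands, and the calculation gives -14.7 kcal/mol: a gap of 0.5 kcal/mol, inside that rule's margin of 1.9 kcal/mol. By the class's median, -14.2 kcal/mol less 0.6 kcal/mol, the estimate for this step is -14.8 kcal/mol: a gap of 0.1 kcal/mol to the computed -14.7 kcal/mol, inside the class's margin of 0.5 kcal/mol; the nearer estimate is the class's.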